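Consider the reaction `C=[CH2:4].[H]/N=[C:6](/C)[N:1](C)N>>C[NH:1]N.[H]/N=[C:6](/C)[CH:4]=C`, in which ethene `C=C` and the amidine-type partner `[H]/N=C(/C)N(C)N` exchange a hydrogen and a carbon substituent. How high is the barrier, and what are the lengths of the four changing bonds at the transition state? The energies are electronic energies at B3LYP-D3/TZVP in the gas phase, each side as the set optimised it, each molecule on its own: the energies and the saddle point come from the RGD1 data set, which assigned the saddle point to this reaction with a trained classifier and reports no path followed from it at a DFT level. Ours are the bond orders (Wiberg, IAO basis) and the IAO charges, at B3LYP-D3(BJ)/def2-SVP on the set's geometries.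

The solution begins with the drawn structures. In the reactants, C4 of ethene bears H4, and the imine carbon C6 bears N1, a nitrogen that also holds a methyl and an amino group. In the products, N1 bears the former H4 in `C[NH:1]N`, and C6 bears the vinyl carbon C4 in `[H]/N=[C:6](/C)[CH:4]=C`. Two bonds form, C6-C4 and N1-H4, and two bonds break, C4-H4 and N1-C6. The reacting atoms C4, H4, N1 and C6 form a ring of four atoms at the transition state.

What does that ring look like? The optimised saddle point has C6-C4 at 2.26 Å and N1-H4 at 1.09 Å and C4-H4 at 1.76 Å and N1-C6 at 1.61 Å at the transition state.

How far has each bond changed in this one picture? For the hydrogen exchange, C4-H4 has made 80% of its change in bond order, and N1-H4 has made 71% of its change in bond order. For the bonds at C6, N1-C6 has made 35% of its change in bond order, and C6-C4 has made 28% of its change in bond order. Between the two pairs, C4-H4 is further along than N1-C6 at the transition state, and N1-H4 is further along than C6-C4 at the transition state.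

Where does the transition state stand overall? In the calculation the four forming and breaking bonds have made 53% of their change in bond order on average at the transition state, and this is a central transition state.

How high is the climb? The computed result is a barrier above the separate reactants that comes to 78.8 kcal/mol. The balance between the two sides is a reaction energy of 4.6 kcal/mol. For the back reaction the calculation gives a 74.2 kcal/mol reverse barrier above the separate products.

In short: a barrier of 78.8 kcal/mol above the separate reactants at B3LYP-D3/TZVP; C6-C4 at 2.26 Å and N1-H4 at 1.09 Å and C4-H4 at 1.76 Å and N1-C6 at 1.61 Å at the transition state.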